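What has to be made and broken in `C[C:7](F)=[CH2:8].C[C:9](=[O:10])[O:4][OH:2]>>C[C@@:7]1(F)[CH2:8][O:2]1.C[C:9]([OH:10])=[O:4]`, and how far does its barrier depend on the calculation behind it?

The step drawn here, read from left to right, is an epoxidation of an alkene by a peracid (the Prilezhaev reaction).

Three bonds have to be made and two have to be broken. The new bonds are C8-O2, C7-O2 and H2-O10; the bonds that break are O2-H2 and O2-O4. Three other bonds keep their atoms and change order: C8-C7 drops to a single bond, C9-O10 drops to a single bond, and O4-C9 rises to a double bond.

Let us take the two molecules in turn, since each of these changes sits in one of them. The alkene `[CH2:8]=[C:7](C)F` has its double bond between C7 and C8. C7 carries a methyl group and a fluorine atom and has no hydrogen, while C8 is a methylene end with two hydrogens. The peracid `C[C:9](=[O:10])[O:4][OH:2]` is a short chain. C9 carries a methyl group, has a double bond to O10 and a single bond to O4; O4 is bonded to O2, and O2 bears H2. O2 is the atom that ends up on the alkene carbons. H2 stays on the peracid's side of the reaction: it leaves O2 and ends up on O10.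

New in `C[C@@:7]1(F)[CH2:8][O:2]1` is the three-membered ring of C7, C8 and O2, and C7 now has four different neighbours: the methyl group, the fluorine atom, C8 and O2. New in the acetic acid `C[C:9](=[O:4])[OH:10]` is a hydroxyl group at O10, with O4 as its carbonyl oxygen.

On geometries from B3LYP-D3(BJ)/def2-SVP throughout: electronic energies in the gas phase, with barriers from the separated molecules.

At M06-2X/def2-TZVP this step's barrier is 28.4 kcal/mol, at ωB97M-V/def2-TZVP 24.6 kcal/mol: a move by -3.8 kcal/mol.

Among the 149 steps of its class computed alike the median move is -3.9 kcal/mol; between -4.4 kcal/mol and -3.1 kcal/mol lie eight of ten: this step lies inside that span.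

What to allow for on a next step of this class computed alike: 0.8 kcal/mol around the barrier at M06-2X/def2-TZVP with the class's median added, as in eight of ten or more of these steps.

Tried on this step: 24.5 kcal/mol expected, 24.6 kcal/mol found at ωB97M-V/def2-TZVP: off by 0.1 kcal/mol, inside the allowance.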